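The ring in which the bonds change holds five atoms at the saddle point of `COC(=O)[C:3](C)=[N+:9]=[N-:5].c1cc(C[C:1]#[CH:8])co1>>COC(=O)[C@:3]1(C)[N:9]=[N:5][CH:8]=[C:1]1Cc1ccoc1`: C3, N9 and N5 from the diazo side, C1 and C8 from the alkyne side. As drawn, from left to right, this step is a 1,3-dipolar cycloaddition of a diazo compound to an alkyne. In `COC(=O)[C:3](C)=[N+:9]=[N-:5]`, C3 carries the ester group and a methyl group and is double-bonded to N9, which bears the positive formal charge, while N5 at the end of the chain bears the negative one. In `[CH:8]#[C:1]Cc1ccoc1`, C1 carries the methylene group that links the alkyne to the furan ring, and C8 is the terminal carbon with its hydrogen. Reading across the arrow, two bonds form, C3-C1 and N5-C8, and a new ring closes. C3-N9 drops to a single bond, and C1-C8 drops to a double bond. In `COC(=O)[C@:3]1(C)[N:9]=[N:5][CH:8]=[C:1]1Cc1ccoc1`, C3 holds the ester group, the methyl group, N9 and C1.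

The saddle point and the minima on both sides were optimised at B3LYP-D3(BJ)/def2-SVP, the geometry's own level, and every other level here is a single point on those geometries. How high is the barrier, what reaction energy belongs to the step, and how far do these numbers differ from level to level? Unless something else is named, an energy here is an electronic energy at B3LYP-D3(BJ)/def2-SVP in the gas phase and a barrier is counted from the separated molecules. The path to the saddle point crosses a barrier that comes to 12.1 kcal/mol in electronic energy above the separated molecules at B3LYP-D3(BJ)/def2-SVP in the gas phase. Between the two ends of the step lies a -50.2 kcal/mol reaction energy in electronic energy between the separate, relaxed molecules of the two sides at B3LYP-D3(BJ)/def2-SVP in the gas phase.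

The first single point is B3LYP/6-31G(d). On the same structures, the calculation yields a barrier that comes to 21.3 kcal/mol in electronic energy above the separated molecules at B3LYP/6-31G(d)//B3LYP-D3(BJ)/def2-SVP in the gas phase. Its counterpart for the whole step is a -41.8 kcal/mol reaction energy in electronic energy between the separate, relaxed molecules of the two sides at B3LYP/6-31G(d)//B3LYP-D3(BJ)/def2-SVP in the gas phase. Going from B3LYP-D3(BJ)/def2-SVP to B3LYP/6-31G(d)//B3LYP-D3(BJ)/def2-SVP, in electronic energy in the gas phase, raises the barrier, counted from the separated molecules, by 9.2 kcal/mol.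

What does B3LYP-D3(BJ)/6-31G(d), with the same basis set, give? The step now has a barrier that comes to 10.5 kcal/mol in electronic energy above the separated molecules at B3LYP-D3(BJ)/6-31G(d)//B3LYP-D3(BJ)/def2-SVP in the gas phase. For the two ends, the figure is a -53.7 kcal/mol reaction energy in electronic energy between the separate, relaxed molecules of the two sides at B3LYP-D3(BJ)/6-31G(d)//B3LYP-D3(BJ)/def2-SVP in the gas phase. Going from B3LYP-D3(BJ)/def2-SVP to B3LYP-D3(BJ)/6-31G(d)//B3LYP-D3(BJ)/def2-SVP, in electronic energy in the gas phase, lowers the barrier, counted from the separated molecules, by 1.6 kcal/mol.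

The basis set of B3LYP-D3(BJ)/def2-TZVP comes next. The saddle point here stands at a barrier that comes to 16.0 kcal/mol in electronic energy above the separated molecules at B3LYP-D3(BJ)/def2-TZVP//B3LYP-D3(BJ)/def2-SVP in the gas phase. The step as a whole carries a -43.1 kcal/mol reaction energy in electronic energy between the separate, relaxed molecules of the two sides at B3LYP-D3(BJ)/def2-TZVP//B3LYP-D3(BJ)/def2-SVP in the gas phase. Going from B3LYP-D3(BJ)/def2-SVP to B3LYP-D3(BJ)/def2-TZVP//B3LYP-D3(BJ)/def2-SVP, in electronic energy in the gas phase, raises the barrier, counted from the separated molecules, by 3.9 kcal/mol.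

Two other levels remain, M06-2X/6-311+G(d,p) and ωB97X-D/def2-SVP. The former assigns the step a barrier that comes to 16.7 kcal/mol in electronic energy above the separated molecules at M06-2X/6-311+G(d,p)//B3LYP-D3(BJ)/def2-SVP in the gas phase. Beside it stands a -49.8 kcal/mol reaction energy in electronic energy between the separate, relaxed molecules of the two sides at M06-2X/6-311+G(d,p)//B3LYP-D3(BJ)/def2-SVP in the gas phase. Going from B3LYP-D3(BJ)/def2-SVP to M06-2X/6-311+G(d,p)//B3LYP-D3(BJ)/def2-SVP, in electronic energy in the gas phase, raises the barrier, counted from the separated molecules, by 4.6 kcal/mol. The latter assigns the step a barrier that comes to 15.6 kcal/mol in electronic energy above the separated molecules at ωB97X-D/def2-SVP//B3LYP-D3(BJ)/def2-SVP in the gas phase. Its figure for the two ends is a -56.3 kcal/mol reaction energy in electronic energy between the separate, relaxed molecules of the two sides at ωB97X-D/def2-SVP//B3LYP-D3(BJ)/def2-SVP in the gas phase. Going from B3LYP-D3(BJ)/def2-SVP to ωB97X-D/def2-SVP//B3LYP-D3(BJ)/def2-SVP, in electronic energy in the gas phase, raises the barrier, counted from the separated molecules, by 3.5 kcal/mol.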